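The tert-butoxy member: `CC(C)(C)O[C@:7]1(C)[CH:3]=[CH:5][CH2:9]1>>CC(C)(C)O/[C:7](C)=[CH:3]/[CH:5]=[CH2:9]`. The trifluoromethoxy member: `C[C@:7]1(OC(F)(F)F)[CH:3]=[CH:5][CH2:9]1>>C/[C:7](OC(F)(F)F)=[CH:3]\[CH:5]=[CH2:9]`. The two reactions drawn here belong to one class: read from left to right, each is an electrocyclic ring opening of a cyclobutene.

One group is swapped between the two structures: a tert-butoxy group on C7 in the tert-butoxy member, a trifluoromethoxy group on C7 in the trifluoromethoxy member. Each reactant has a four-membered carbon ring with one double bond in it. Around the ring the atoms run C7, C3, C5, C9 and back to C7. C3 and C5 each bear one hydrogen and share the ring double bond, C9 is a methylene, and C7 holds a methyl group and the oxygen of the swapped group besides its two ring bonds. The bond changes are alike in both reactions. C7-C9 breaks, which opens the ring, and no bond forms between atoms that were unbonded. C7-C3 rises to a double bond, C5-C9 rises to a double bond, and C3-C5 drops to a single bond. The swapped group sits directly on a reacting atom: its oxygen is bonded to C7, the atom that loses the ring bond to C9. Each product is an open-chain conjugated diene with a methylene end at C9 and, at the other end, C7 bearing the methyl group and the oxygen. Both products are drawn with the methyl group and C5 on the same side of C7-C3.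

The barriers are given in electronic energy, all of them at B3LYP-D3(BJ)/def2-SVP; both members' barriers are counted from the reactant at its lowest located minimum; the energies in both media rest on the geometries optimised in the gas phase; at 1.0 kcal/mol or less a gap counts as too close to call. For the tert-butoxy member the barrier in the gas phase is 24.6 kcal/mol, for the trifluoromethoxy member it is 30.9 kcal/mol; the gap is 6.3 kcal/mol, and the lower barrier is the tert-butoxy member's. In a conductor-like polarizable continuum model of acetonitrile the calculation gives 24.6 kcal/mol for the tert-butoxy member and 31.8 kcal/mol for the trifluoromethoxy member; the tert-butoxy member's is the lower by 7.2 kcal/mol. With the change of medium the tert-butoxy member's barrier moves by 0.0 kcal/mol and the trifluoromethoxy member's by +0.9 kcal/mol; the gap, the trifluoromethoxy member's barrier less the tert-butoxy member's, goes from +6.3 kcal/mol to +7.2 kcal/mol: a move of 0.9 kcal/mol. Taking the counted pairs of the class together, 177 pairs of 120 reactions, 0.2 kcal/mol is the median size of a barrier's move and 0.2 kcal/mol that of a gap's; eight of ten gaps move by 0.4 kcal/mol or less; 110 of the pairs have a gap that is called in the gas phase: in the conductor-like model of acetonitrile the order is kept in 108 of these, turned round in none and too close to call in 2; this pair is among those counted. When a further pair of the class is taken up, the gap in the conductor-like model of acetonitrile is usually found within 0.4 kcal/mol of the gap in the gas phase; a single barrier moves no further here than a gap: 0.2 kcal/mol in the median against 0.2 kcal/mol; these numbers are on the change of medium alone, not on how true the continuum model is. Worked on this pair: a move of 0.9 kcal/mol, beyond the allowance of 0.4 kcal/mol; the tert-butoxy member has the lower barrier in the gas phase and in the conductor-like model of acetonitrile alike: the order holds.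

How often such an estimate holds was counted on some computed cases of the class; for further cases it may hold less often.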